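The first thought on seeing the structures goes to the atoms that will have to meet: `c1ccc([CH:7]=[N+:3]=[N-:6])cc1.C[C:4]#[C:5]C>>C[C:4]1=[C:5](C)[N:6]=[N:3][C@@H:7]1c1ccccc1`. The step drawn here, read from left to right, is a 1,3-dipolar cycloaddition of a diazo compound to an alkyne. Partner A is `[N-:6]=[N+:3]=[CH:7]c1ccccc1`, which bears N3, N6 and C7, and partner B is `C[C:4]#[C:5]C`, which bears C4 and C5.

C7 carries the phenyl group and one hydrogen, and it stands at one end of the chain C7, N3, N6. C4 and C5 are joined by the triple bond, and each bears a methyl group. Two bonds form, C7-C4 and N6-C5. The drawn product is a ring of five atoms: C4, C5, N6, N3 and C7. In it C4 and C5 are joined by a double bond, N6 and N3 by another, C7-N3 has dropped from a double to a single bond, and C7 has become a ring carbon with its phenyl group and its hydrogen.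

What did the structures alone promise? The forecaster reasoned that the ends of the dipole would add across the triple bond in a single step. It thought the two new bonds would differ at the saddle point. The forecaster argued that the carbon end of the dipole should be the softer terminus with the larger orbital coefficient. C7 should therefore reach toward C4 with the more developed bond, and N6-C5 should be the longer one. The forecaster assumed that the symmetric alkyne would give the dipole no reason to pick one carbon over the other.

And the height of the climb? The forecaster reasoned that conjugation with the phenyl group on C7 would settle the dipole and raise the barrier. It thought the two methyl groups would make the alkyne a poorer partner for a nucleophilic dipole. It judged that a short triple bond with a stiff pi system would be a reluctant partner as well. The forecaster pictured a central transition state with the ring still quite open.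

How does the path run between the two ends? The path runs in one stage, and the saddle point carries a single imaginary frequency of 456i cm-1.

Now the two forming bonds. At the carbon-carbon contact the calculation finds a C7-C4 distance of 2.27 Å at the transition state. The forecast of 2.25 Å for C7-C4 proved 0.02 Å too short, which counts as a hit. The nitrogen side of the ring shows an N6-C5 distance of 2.25 Å. The forecast of 2.45 Å for N6-C5 proved 0.20 Å too long. Once the ring has closed, the optimised structure has a C7-C4 distance of 1.50 Å at the product end of the path and an N6-C5 distance of 1.44 Å. Across the saddle, C7-C4 makes up 57% of the stretching of the two forming bonds in the imaginary mode, while N6-C5 makes up 43% of the stretching of the two forming bonds in the imaginary mode.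

Bond orders come next: bond orders are Wiberg bond orders in the IAO basis and charges are IAO charges, at B3LYP-D3(BJ)/def2-SVP. The bond order of C7-C4 at the transition state, 0.29, and that of N6-C5, 0.27, are about the same. Inside the partners the saddle point has a C7-N3 bond order of 1.26 at the transition state, a C4-C5 bond order of 2.48 and an N6-N3 bond order of 2.27. C7-C4 has covered 29% of the way to its product bond order, and N6-C5 has covered 25% of the way to its product bond order. On average the two forming bonds stand at 27% of their change in bond order, with a synchronicity of 0.93 at the transition state. The blind forecast that the transition state would be central does not hold: the saddle point is early.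

How much charge has crossed between the partners? Partner A has given up 0.05 e of charge at the transition state, and partner B has taken up 0.05 e of charge at the transition state. On C7 the path opens with a charge of -0.22 e on C7 at the reactant end of the path and comes to a charge of -0.13 e on C7 at the transition state. N6 shows a charge of -0.13 e on N6 at the reactant end of the path, then a charge of -0.10 e on N6 at the transition state.

Now the energy. Unless the sentence names something else, read every energy as free energy (harmonic, 1 M) at ωB97M-V/def2-TZVP on geometries from B3LYP-D3(BJ)/def2-SVP in the gas phase and every barrier as measured from the complex of the two partners. Reaching the saddle shape costs each partner energy, and the electronic distortion energy of partner A at B3LYP-D3(BJ)/def2-SVP in the gas phase, 19.3 kcal/mol, is larger than that of partner B, 11.7 kcal/mol.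

The whole step comes with a -41.2 kcal/mol reaction energy at ωB97M-V/def2-TZVP//B3LYP-D3(BJ)/def2-SVP in the gas phase, in free energy (harmonic, 1 M), between the minima at the two ends of the path.

Last comes the height of the saddle point itself. One set of structures, the saddle point and the minima on both sides as optimised at B3LYP-D3(BJ)/def2-SVP, gives a barrier in free energy (harmonic, 1 M) above the complex of the two partners in the gas phase of 25.1 kcal/mol at B3LYP-D3(BJ)/def2-SVP, 23.4 kcal/mol at B3LYP-D3(BJ)/6-31G(d), 24.4 kcal/mol at PBE0-D3(BJ)/def2-SVP, 28.2 kcal/mol at ωB97X-D/6-311+G(d,p) and 27.1 kcal/mol at ωB97M-V/def2-TZVP. The blind forecast of 24.0 kcal/mol for the barrier in free energy (harmonic, 1 M) above the complex of the two partners at ωB97M-V/def2-TZVP//B3LYP-D3(BJ)/def2-SVP in the gas phase proved 3.1 kcal/mol too low.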